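How high is the barrier to turning one aromatic ring past the other in these two molecules? The answer starts from the drawings. The first drawing is `c12[nH][cH:1][c:4](-[c:7]3[cH:2]cc(n[c:6]3F)N)[c:3]2[cH:8]cc(-c2ccc(N3CCC(N)CC3)cc2)c1`, compound P. The second is `Cc1ccc2c([cH:14][n:13]([c:11]2[cH:15]1)-[c:10]1[c:12]([F:16])ccc[cH:18]1)C1CCN(CC1)CCN1CCN(C(C)C)C1=O`, compound Q. Each shows the passage of two linked aromatic rings through one plane. At the moving part the two are alike in outline: each axis links the five-membered ring of an indole to a six-membered aromatic ring that carries a fluorine. Behind coordinates and energies stands a neural network potential named OrbMol v2. The ends of the axis differ. In compound P, C4-C7 starts at a carbon of the five-membered ring and ends on a pyridine ring; in compound Q, N13-C10 starts at the indole nitrogen itself and ends on a benzene ring.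

A careful reading of the atoms around C4-C7 comes first. Of the four atoms beside the axis of compound P, C6 bears a fluorine, C2 bears a hydrogen, C3 belongs to a fused ring and C1 bears a hydrogen. At the saddle point C3 of compound P faces C2 and C1 faces C6. H2 sits on C2, and H8 sits on the benzene part of the indole, on a carbon bonded to C3. Where C3 of compound P passes C2, H8···H2 closes to 1.84 Å at the saddle point. The angle between the two ring planes of compound P reads 0° in the transition state, against about 35° in the form it leaves and about 35° in the form it reaches. Barriers start from the starting form, as gas-phase electronic energy. The answer for the first drawing is a 2.0 kcal/mol barrier for compound P. A single starting conformer stands behind each barrier. The end minus the start of compound P is 0.1 kcal/mol, too little to call one the lower. The same method serves both drawings. The potential stands in for ωB97M-V with def2-TZVPD. The reading now moves to the atoms around N13-C10.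

Of the four atoms beside the axis of compound Q, C14 bears a hydrogen, C11 belongs to a fused ring, C18 bears a hydrogen and C12 bears a fluorine. Going through the plane brings C11 of compound Q past C18 and C14 past C12. H18 sits on C18, and H15 sits on the benzene part of the indole, on a carbon bonded to C11 and to the carbon that bears a methyl group. Where C11 of compound Q passes C18, the nearest approach is H15···H18 at 1.68 Å. Where C14 of compound Q passes C12, the nearest approach is H14···F16 at 1.97 Å. The angle between the two ring planes of compound Q moves from about 50° through 7° at the saddle to about 50°. The torsion C11-N13-C10-C12 of compound Q is -169° in the transition state. In the form it leaves the angle C11-N13-C10 of compound Q is 126°, at the saddle point 129°, in the form it reaches 126°. N13-C10 of compound Q stays at 1.41 Å throughout. The calculation locates a saddle point 8.3 kcal/mol above the start for compound Q. End minus start of compound Q is 0.8 kcal/mol, too little to call one the lower. Each molecule has one located saddle point here, and more may exist. Setting the two results side by side gives the comparison the question asks for. From compound P to compound Q the barrier goes up by 6.3 kcal/mol. Compound P carries an amino group on its pyridine and, on the benzene part of its indole, a phenyl ring bearing a piperidine with an amino group. Compound Q carries a piperidine on the indole carbon bonded to C14, and a two-carbon chain leads from the piperidine nitrogen to a five-membered cyclic urea with an isopropyl group. The molecules differ in more than the groups next to the axis.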